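I read the drawing before anything else: `FC[C:1](CF)=[O+:8][O-:7].Fc1c(F)c(F)c(C[OH:2])c(F)c1F>>FC[C:1](CF)([O:8][OH:7])[O:2]Cc1c(F)c(F)c(F)c(F)c1F`. Of the two molecules, partner A is `[O-:7][O+:8]=[C:1](CF)CF`, which bears C1, O7 and O8, and partner B is `[OH:2]Cc1c(F)c(F)c(F)c(F)c1F`, which bears O2 and H2. On partner A, C1 bears two fluoromethyl groups and is double-bonded to O8, and O8 bears O7, with the plus charge drawn on O8 and the minus charge on O7. On partner B, O2 bears H2 and a methylene group, and that methylene group stands on the ring. The ring of partner B has six carbons, five of them with a fluorine.

As drawn, from left to right, this step is an addition of the O-H bond of a single water or alcohol molecule across a carbonyl oxide, computed in the gas phase.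

As drawn, C1-O2 forms, O7-H2 forms and O2-H2 breaks, while C1-O8 drops to a single bond. Does O2 reach C1 while H2 still sits on O2? Does the hydrogen cross in a separate event, with an intermediate on the way? The path runs in one stage.

What does the saddle point look like? The optimised structure has C1-O2 at 2.05 Å and O7-H2 at 1.47 Å and O2-H2 at 1.07 Å at the transition state, and it carries a single imaginary frequency of 342i cm-1. At the ends of the path, the structures have an O2-H2 distance of 0.99 Å at the reactant end of the path, a C1-O2 distance of 1.40 Å at the product end of the path and an O7-H2 distance of 0.98 Å.

To go beyond distances, the charges are IAO charges and the bond orders are of Wiberg's kind, in the IAO basis, at B3LYP-D3(BJ)/def2-SVP. How far has each bond come? C1-O2 has made 30% of its change in bond order at the transition state. For the hydrogen's move, O7-H2 has made 20% of its change in bond order and O2-H2 has made 19% of its change in bond order. Where does that leave the saddle point between the two ends? On average the three forming and breaking bonds stand at 23% of their change in bond order, and the transition state is early. What of the two bonds at H2? Along the path O7-H2 and O2-H2 change together, and O7-H2 and O2-H2 are about equally far along at the transition state.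

Which partner gives electrons? Partner B has given up 0.06 e of charge at the transition state, and partner A has taken up 0.06 e of charge at the transition state.

Now the energies. The setting, unless another is named: electronic energy, B3LYP-D3(BJ)/def2-TZVP//B3LYP-D3(BJ)/def2-SVP, the gas phase, with a barrier measured from the separated molecules. How high is the climb? The calculation has a barrier that comes to 10.1 kcal/mol above the complex of the two partners, in electronic energy at B3LYP-D3(BJ)/def2-TZVP//B3LYP-D3(BJ)/def2-SVP in the gas phase. The second figure for the same saddle point is a barrier that comes to -1.2 kcal/mol above the separated molecules, in electronic energy at B3LYP-D3(BJ)/def2-TZVP//B3LYP-D3(BJ)/def2-SVP in the gas phase. The minus sign means that the saddle point lies below the separated molecules, which first bind to a complex 11.3 kcal/mol below them.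

What does it cost to bend each partner into shape? The electronic distortion energy of partner A at B3LYP-D3(BJ)/def2-SVP in the gas phase, 16.9 kcal/mol, is larger than that of partner B, 7.5 kcal/mol. Between the two bent partners, the calculation has an electronic interaction energy of -34.5 kcal/mol between the two distorted partners at the transition state at B3LYP-D3(BJ)/def2-SVP in the gas phase.

Where does the step end? The finish comes with a -40.8 kcal/mol reaction energy between the separate, relaxed molecules of the two sides, in electronic energy at B3LYP-D3(BJ)/def2-TZVP//B3LYP-D3(BJ)/def2-SVP in the gas phase. For steps of this kind the more reliable ωB97M-V/def2-TZVP puts the reaction energy about 8 kcal/mol lower than B3LYP-D3(BJ)/def2-TZVP does, which would make it about -49 kcal/mol for this step.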